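The question is which bonds change in `c1(ccc([C:1](c2cc3C(C)(C)CCC(C)(C)c3cc2C)=[CH2:7])cc1)C(=O)OCc1n(c2C(=O)C=C(OC)C(=O)c2c1C)C.C1C[CH:6]CCC1>>c12n(c(c(c2C(=O)C(=CC1=O)OC)C)COC(=O)c1ccc(cc1)[C:1](c1cc2c(cc1C)C(CCC2(C)C)(C)C)[CH2:7][CH:6]1CCCCC1)C`, how long the forming bond is at the saddle point, and how high the barrier is. C1 carries two rings: a benzene ring with the ester group para to C1, and a ring with an ortho methyl group and a fused tetramethyl-substituted ring. C1 is double-bonded to C7, the methylene end of the alkene, which carries two hydrogens. C6 is the radical carbon of the cyclohexyl radical and carries one hydrogen. The new bond C7-C6 forms, and C7-C1 turns into a single bond. In the product, C1 carries the unpaired electron. As drawn, the step is an addition of a carbon radical to the methylene end of a vinyl arene.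

The forecaster reasoned that a new sigma bond in place of a pi bond would release energy, and that the transition state should come early. The forecaster expected C7-C6 to be long at such a transition state. The forecaster reasoned that attack at the remote methylene carbon would meet little resistance. It reasoned that the secondary radical should add a small penalty, and that attraction between the partners should be partly lost on close approach.

OrbMol v2 (a neural network potential) yielded geometries and energies. Counting starts at the complex of both partners, with gas-phase electronic energy.

What does the geometry show? The alkene bond appears as C7-C1 at 1.33 Å at the reactant end. The optimised structure of the addition shows C7-C6 at 2.39 Å at the saddle and C7-C1 at 1.35 Å at the saddle point. The guess of 2.32 Å for C7-C6 turned out 0.07 Å too short. The product has C7-C6 of length 1.54 Å at the end of the path and C7-C1 at 1.50 Å in the path's last minimum.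

How high is the climb? The calculation yields a barrier of 6.6 kcal/mol. The blind guess of 7.0 kcal/mol for the barrier was 0.4 kcal/mol too high. For the overall step, the figure is a reaction energy of -32.3 kcal/mol from one end of the path to the other. Just one starting conformer and arrangement of the partners was followed. The potential imitates ωB97M-V with def2-TZVPD.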